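What happens, bond by bond, when `C[C:4](C)=[S+:9][O-:8]` meets `[CH:7]#[CH:1]`, and how high is the climb?

Two bonds have to be made: C4-C7 and O8-C1. Two drawn bonds lose order as well: C4-S9 drops to a single bond, and C7-C1 drops to a double bond. Now look at the structures that carry these bonds. In `C[C:4](C)=[S+:9][O-:8]`, C4 holds two methyl groups and a double bond to S9, and S9 holds O8. The positive formal charge stands on sulfur and the negative one on oxygen. Read along that chain: C4, S9 and O8 are three atoms in a row, and its two ends, C4 and O8, are the atoms that take up the new bonds. The partner, `[CH:7]#[CH:1]`, brings two atoms, C7 and C1, joined by a triple bond, each with one hydrogen.

Three atoms and two atoms make five, and the product `C[C:4]1(C)[S:9][O:8][CH:1]=[CH:7]1` is indeed a ring of five atoms. Going round it, you meet C4, S9, O8, C1 and C7, and then C4 again. C4 now holds its two methyl groups, S9 and C7. C7 and C1 each still carry their hydrogen. The drawing of the product has no formal charges left.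

That leaves three open questions. How high is the barrier? Where along the path does the transition state lie? And do C4-C7 and O8-C1 change together or one after the other?

We need two conventions for the walk along the path. Barriers are counted from the complex of the two partners; unless something else is named they are given in electronic energy, in the gas phase, at B3LYP-D3(BJ)/def2-SVP. Also, by bond order is meant the Wiberg bond order in the IAO basis.

Start from the reactant end. In the transition state the reacting atoms form a ring of five atoms, so the two contacts to keep your eye on are the ones between the partners, at both ends of the chain. Here is a stop on the climb, with their distances and bond orders. At 26% of the stretch of the path in which the bonds change the electronic energy at B3LYP-D3(BJ)/def2-SVP in the gas phase is 20.8 kcal/mol above the complex of the two partners, with C4-C7 at 2.32 Å (bond order 0.22), O8-C1 at 2.25 Å (0.20).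

Where, then, is the top of the climb? The transition state comes at 36% of the stretch of the path in which the bonds change, and judged by how far the bond changes have come, the transition state is early.

How high is that top? For the climb to the saddle point, the calculation arrives at a barrier in electronic energy above the complex of the two partners at B3LYP-D3(BJ)/def2-SVP in the gas phase that comes to 22.2 kcal/mol. Right beside it stands a barrier in electronic energy above the complex of the two partners at ωB97M-V/def2-TZVP//B3LYP-D3(BJ)/def2-SVP in the gas phase that comes to 28.9 kcal/mol.

Now go past the saddle point and take up the third question, on the two new bonds. Along the path the bonds change in one stage. C4-C7 is half changed at 46% of the stretch of the path in which the bonds change, and O8-C1 is half changed at 54% of that stretch.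

One more stop remains, on the product side of the saddle point, and the same two distances and bond orders are the things to read there. At 74% of the stretch of the path in which the bonds change the electronic energy at B3LYP-D3(BJ)/def2-SVP in the gas phase is 8.0 kcal/mol below the complex of the two partners, with C4-C7 at 1.80 Å (bond order 0.85), O8-C1 at 1.74 Å (0.81).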